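Notes to self on a proton shift inside an aziridine. The starting molecule is `CN1C[C@H]1C=O`, with labels `C[N:8]1[C@H](C=O)[CH2:6]1`. It is a three-membered ring made of the nitrogen N8, the stereocentre carbon that carries the aldehyde group, and the methylene carbon C6. N8 also carries a methyl group. H6 is one of the two hydrogens on C6.

The product is `C[NH+]1[CH-][C@H]1C=O`, with labels `C[NH+:8]1[C@H](C=O)[CH-:6]1`. Reading the two drawings side by side: H6 has left C6 and now sits on N8. The small ring is still there, the aldehyde and the methyl group are untouched. N8 is drawn with a formal positive charge; C6 keeps one hydrogen and is drawn with a formal negative charge. The two charged atoms are direct neighbours in the ring.

The bookkeeping is then short. C6-H6 breaks. N8-H6 forms. C6 and N8 are already bonded, so the hydrogen moves between adjacent atoms, and the reacting atoms C6, H6 and N8 form a ring of three atoms at the transition state.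

How high is the climb for a shift like this, and where does the path end? Convention before the energies: barriers are counted from the minimum at the reactant end of the path; unless something else is named they are given in electronic energy, in the gas phase, at ωB97M-V/def2-TZVP//B3LYP-D3(BJ)/def2-SVP. For this step the calculation finds a barrier of 68.7 kcal/mol in electronic energy above the minimum at the reactant end of the path at ωB97M-V/def2-TZVP//B3LYP-D3(BJ)/def2-SVP in the gas phase. The far end of the path then comes with a reaction energy of 50.6 kcal/mol in electronic energy between the minima at the two ends of the path at ωB97M-V/def2-TZVP//B3LYP-D3(BJ)/def2-SVP in the gas phase. Where along the path does the top sit? On that point, the saddle point is late.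

Now the part I want to remember: what number was available before this case was treated at all? That needs a set of relatives, so here is what the set is.

The class is defined by the bonds that form and break (N8-H6 forms, and C6-H6 breaks), by one reactant molecule and by the data set of Grambow, Pattanaik and Green, computed anew at B3LYP-D3(BJ)/def2-SVP; nothing else is shared by rule. The numbers of the class are counted over 52 of the reactions of this class from the data set of Grambow, Pattanaik and Green that we have computed anew, drawn by lot, each with a path of our own that joins its two ends.

The anchor from this set is a median barrier of the class of 69.9 kcal/mol in electronic energy above the minimum at the reactant end of the path. Toward the bottom of the spread stands a 10th-percentile barrier of the class of 63.2 kcal/mol. For the far end of the path the card has a median reaction energy of the class of 50.1 kcal/mol in electronic energy.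

How did the card do on my aziridine? In the comparison, the class card's estimate of 70.0 kcal/mol for the barrier in electronic energy above the minimum at the reactant end of the path at ωB97M-V/def2-TZVP//B3LYP-D3(BJ)/def2-SVP in the gas phase, made without this reaction, came out 1.3 kcal/mol too high. How reliable is this sort of shortcut across the set? The leave-one-out test returns a mean absolute error of 6.9 kcal/mol for the card's own estimate of the barrier in electronic energy (the median of the other members), each member left out in turn. As a count, for 13% of the members the left-out estimate lies within two kcal/mol of the calculated barrier.

Lengths to finish. What does the set say about the new bond to nitrogen? Its spread runs between a 10th-percentile N8-H6 length of 1.15 Å at the transition states of the class and a 90th-percentile N8-H6 length of 1.27 Å. For the forming bond, the class card's estimate of 1.18 Å for N8-H6 at the transition state, made without this reaction, came out 0.03 Å too long. For the breaking bond, the class card's estimate of 1.39 Å for C6-H6 at the transition state, made without this reaction, came out 0.02 Å too short. The optimised saddle point of this reaction itself has N8-H6 at 1.15 Å and C6-H6 at 1.41 Å at the transition state.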